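`COC[CH2:6]/[CH:5]=[CH:9]\[CH:3]=[CH:8]/[CH:7]=[CH2:10]`

I start with what is drawn. C6 carries the methoxymethyl group and H6, and it is bonded to C5. From C5 a chain of three conjugated double bonds runs out, C5-C9, C3-C8 and C7-C10, and it ends in the methylene carbon C10. Now I compare the two sides: `COC[CH2:6]/[CH:5]=[CH:9]\[CH:3]=[CH:8]/[CH:7]=[CH2:10]>>COC/[CH:6]=[CH:5]/[CH:9]=[CH:3]\[CH:8]=[CH:7]/[CH3:10]`. H6-C6 breaks and H6-C10 forms, so one hydrogen passes from one end of the chain to the other. C6-C5, C9-C3 and C8-C7 each rise to a double bond. C5-C9, C3-C8 and C7-C10 each drop to a single bond. C10 ends up as a methyl group, and the methoxymethyl group stays on C6.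

That settles the bonds. Two questions are open. How high is the barrier to this hydrogen transfer? How far does that number differ from level to level?

I fix the ground first. The saddle point and the minima on both sides were optimised at B3LYP-D3(BJ)/def2-SVP, and every other level here is a single point on those geometries. What follows is electronic energy at B3LYP-D3(BJ)/def2-SVP in the gas phase wherever nothing else is named, with each barrier counted from the reactant at its lowest located minimum. The calculation gives a barrier in electronic energy above the reactant at its lowest located minimum at B3LYP-D3(BJ)/def2-SVP in the gas phase that comes to 19.9 kcal/mol. For the step as a whole I write down a reaction energy of -3.8 kcal/mol in electronic energy between the separate, relaxed molecules of the two sides at B3LYP-D3(BJ)/def2-SVP in the gas phase.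

I move on to the next level. What is the barrier now? I get a barrier in electronic energy above the reactant at its lowest located minimum at PBE0-D3(BJ)/def2-TZVP//B3LYP-D3(BJ)/def2-SVP in the gas phase that comes to 20.3 kcal/mol. The two sides come out with a reaction energy of -3.6 kcal/mol in electronic energy between the separate, relaxed molecules of the two sides at PBE0-D3(BJ)/def2-TZVP//B3LYP-D3(BJ)/def2-SVP in the gas phase. Going from B3LYP-D3(BJ)/def2-SVP to PBE0-D3(BJ)/def2-TZVP//B3LYP-D3(BJ)/def2-SVP, in electronic energy in the gas phase, moves the barrier, counted from the reactant at its lowest located minimum, by 0.4 kcal/mol, which counts as about the same.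

Next is ωB97X-D/6-311+G(d,p). Here the step has a barrier in electronic energy above the reactant at its lowest located minimum at ωB97X-D/6-311+G(d,p)//B3LYP-D3(BJ)/def2-SVP in the gas phase that comes to 24.1 kcal/mol. Its two sides stand at a reaction energy of -2.5 kcal/mol in electronic energy between the separate, relaxed molecules of the two sides at ωB97X-D/6-311+G(d,p)//B3LYP-D3(BJ)/def2-SVP in the gas phase. Going from B3LYP-D3(BJ)/def2-SVP to ωB97X-D/6-311+G(d,p)//B3LYP-D3(BJ)/def2-SVP, in electronic energy in the gas phase, raises the barrier, counted from the reactant at its lowest located minimum, by 4.2 kcal/mol.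

Now I swap the basis set and take ωB97X-D/def2-TZVP. This time I note a barrier in electronic energy above the reactant at its lowest located minimum at ωB97X-D/def2-TZVP//B3LYP-D3(BJ)/def2-SVP in the gas phase that comes to 24.6 kcal/mol. Beside it goes a reaction energy of -2.9 kcal/mol in electronic energy between the separate, relaxed molecules of the two sides at ωB97X-D/def2-TZVP//B3LYP-D3(BJ)/def2-SVP in the gas phase. Going from B3LYP-D3(BJ)/def2-SVP to ωB97X-D/def2-TZVP//B3LYP-D3(BJ)/def2-SVP, in electronic energy in the gas phase, raises the barrier, counted from the reactant at its lowest located minimum, by 4.7 kcal/mol.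

One level remains. What does it say about the barrier? The step carries a barrier in electronic energy above the reactant at its lowest located minimum at ωB97M-V/def2-TZVP//B3LYP-D3(BJ)/def2-SVP in the gas phase that comes to 26.4 kcal/mol. For the two sides I have a reaction energy of -3.0 kcal/mol in electronic energy between the separate, relaxed molecules of the two sides at ωB97M-V/def2-TZVP//B3LYP-D3(BJ)/def2-SVP in the gas phase. Going from B3LYP-D3(BJ)/def2-SVP to ωB97M-V/def2-TZVP//B3LYP-D3(BJ)/def2-SVP, in electronic energy in the gas phase, raises the barrier, counted from the reactant at its lowest located minimum, by 6.5 kcal/mol.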